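I look at the step as drawn: `CO/[CH:1]=[CH:3]/COC/[CH:9]=[CH:8]/[C:5](F)=[CH2:6]>>CO[C@@H:1]1[CH2:6][C:5](F)=[CH:8][C@H:9]2COC[C@H:3]21`. A methoxy group sits on C1. C3 carries the tether, a methylene, an oxygen and a second methylene, and that chain runs to C9. C5 bears the fluorine, and C6 is a bare methylene end. Two bonds must form: C6-C1 and C9-C3. C1-C3, C5-C6 and C8-C9 each drop to a single bond. C5-C8 rises to a double bond. The product as drawn holds a six-membered carbon ring fused to a five-membered ring that contains the oxygen.

The step drawn here, read from left to right, is an intramolecular Diels-Alder reaction.

What would one expect from the structures alone? The forecaster reasoned that the methoxy group would make C1-C3 electron-rich. It thought the fluorine would withdraw from the diene. It argued that no strong acceleration would come from these two groups. The forecaster thought the tether would hold the reacting ends close, and it reasoned that this could not lower the electronic barrier much. It expected the short tether to add some cost of its own. For the overall energy, the forecaster expected that trading two pi bonds for two sigma bonds would be strongly downhill. It thought the cost of the fused rings and the lost conjugation would offset some of that.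

Now I need numbers. Energies are given in electronic energy at ωB97M-V/def2-TZVP//B3LYP-D3(BJ)/def2-SVP in the gas phase and a barrier is counted from the reactant at its lowest located minimum, unless something else is named. The saddle point stands at a barrier that comes to 34.5 kcal/mol in electronic energy above the reactant at its lowest located minimum at ωB97M-V/def2-TZVP//B3LYP-D3(BJ)/def2-SVP in the gas phase. The blind forecast of 23.0 kcal/mol for the barrier in electronic energy above the reactant at its lowest located minimum at ωB97M-V/def2-TZVP//B3LYP-D3(BJ)/def2-SVP in the gas phase was 11.5 kcal/mol too low.

That is one kind of energy, so I go through the others. With the zero-point term, I have a barrier that comes to 34.6 kcal/mol in electronic energy with zero-point energy above the reactant at its lowest located minimum at ωB97M-V/def2-TZVP//B3LYP-D3(BJ)/def2-SVP in the gas phase. Enthalpy comes next, with a barrier that comes to 33.5 kcal/mol in enthalpy above the reactant at its lowest located minimum at ωB97M-V/def2-TZVP//B3LYP-D3(BJ)/def2-SVP in the gas phase.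

The free energy of activation is the gap in free energy between the reactant and the saddle point, the quantity that fixes the rate. The harmonic treatment gives a barrier that comes to 37.4 kcal/mol in free energy (harmonic, 1 atm) above the reactant at its lowest located minimum at ωB97M-V/def2-TZVP//B3LYP-D3(BJ)/def2-SVP in the gas phase. Treating the low modes separately, I land on a barrier that comes to 36.3 kcal/mol in free energy (low modes after Grimme, 1 atm) above the reactant at its lowest located minimum at ωB97M-V/def2-TZVP//B3LYP-D3(BJ)/def2-SVP in the gas phase.

Now I keep the geometries and change the method. Level after level on the same structures (the saddle point and the minima on both sides, from B3LYP-D3(BJ)/def2-SVP), the barrier in electronic energy above the reactant at its lowest located minimum in the gas phase reads 29.4 kcal/mol at B3LYP-D3(BJ)/def2-SVP, 35.2 kcal/mol at B3LYP/6-31G(d), 33.0 kcal/mol at M06-2X/6-311+G(d,p), 35.6 kcal/mol at ωB97X-D/def2-TZVP and 34.5 kcal/mol at ωB97M-V/def2-TZVP.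

Solvent models come last. The barrier, counted from the reactant at its lowest located minimum, moves by 0.9 kcal/mol on the way from the gas phase into the SMD (solvation model based on density) continuum model of acetonitrile, at B3LYP-D3(BJ)/def2-SVP, in electronic energy: the two values count as about the same. Next, the barrier, counted from the reactant at its lowest located minimum, moves by 0.3 kcal/mol on the way from the gas phase into the SMD (solvation model based on density) continuum model of toluene, at B3LYP-D3(BJ)/def2-SVP, in electronic energy: the two values count as about the same.

Where does the step lead? The path ends with a -37.8 kcal/mol reaction energy in electronic energy between the minima at the two ends of the path at ωB97M-V/def2-TZVP//B3LYP-D3(BJ)/def2-SVP in the gas phase. The blind forecast of -33.0 kcal/mol for the reaction energy in electronic energy between the reactant and the product, each at its lowest located minimum at ωB97M-V/def2-TZVP//B3LYP-D3(BJ)/def2-SVP in the gas phase was 3.8 kcal/mol too high.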